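In the reaction `CC(C)[C:5](=[CH2:1])[CH2:8][S@@:9](C)=[O:4]>>CC(C)[C:5]([CH2:1][O:4][S:9]C)=[CH2:8]`, an isopropyl group sits on C5, the middle carbon of a three-carbon allyl unit, and a methyl group sits on the sulfur S9, which also carries the oxygen O4. The step drawn here, read from left to right, is a [2,3]-sigmatropic rearrangement of an allylic sulfoxide or selenoxide (the Mislow-Evans type). The reactant is a sulfoxide in which the methylene carbon C8 links S9 to C5. C5 is joined by a double bond to the terminal methylene carbon C1, which bears two hydrogens. S9 is drawn with a defined configuration, and O4 is drawn doubly bonded to it. The isopropyl group stands on C5, the atom bonded to both C1 and C8, and its own bonds stay unchanged as drawn; the same is true of the methyl group on S9. No hydrogen moves in the step. The two ends of the reacting chain are C1 and O4, and a new bond, C1-O4, forms between them. C8-S9 breaks in the same step. Within the chain, C5-C8 rises to a double bond, C1-C5 drops to a single bond, and S9-O4 drops to a single bond. At the saddle point the reacting atoms C1, C5, C8, S9 and O4 form a ring of five atoms. The product `[CH2:8]=[C:5]([CH2:1][O:4][S:9]C)C(C)C` is an allylic sulfenate ester: C1 now bears O4, C8 is a terminal methylene carbon doubly bonded to C5, and S9 carries two single bonds, one to O4 and one to its methyl group, with no stereocentre left in the molecule. Electronic energies in the gas phase, barriers from the reactant at its lowest located minimum; both levels on geometries from B3LYP-D3(BJ)/def2-SVP. This step's barrier reads 13.7 kcal/mol at B3LYP-D3(BJ)/def2-SVP and 21.7 kcal/mol at B3LYP-D3(BJ)/def2-TZVP, a move by +8.0 kcal/mol. Its class, 63 steps computed alike, has a median of +5.6 kcal/mol for that change, with eight of ten from +2.4 kcal/mol to +6.9 kcal/mol: this step lies over the upper end of that span. Add the class's median to a barrier at B3LYP-D3(BJ)/def2-SVP: in eight of ten or more of these steps the sum lay within 3.2 kcal/mol of the barrier at B3LYP-D3(BJ)/def2-TZVP; on a next step of the class allow for as much. This step's own sum, 19.3 kcal/mol, misses its barrier at B3LYP-D3(BJ)/def2-TZVP by 2.4 kcal/mol: within the allowance; the allowance is the longer of the span's two sides, so a step beyond the span's nearer end can still lie within the allowance; with nothing added the two barriers lie 8.0 kcal/mol apart; this step is one of the 63 steps counted.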